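`C1C[C:9](=[O+:6][O-:7])C1.COCCC[SH:2]`

C9-S2, O7-H2 and S2-H2 are the bonds to watch in `C1C[C:9](=[O+:6][O-:7])C1.COCCC[SH:2]>>COCCC[S:2][C:9]1([O:6][OH:7])CCC1`. The step drawn here, read from left to right, is an addition of the S-H bond of a single thiol molecule across a carbonyl oxide, computed in the gas phase. On the left stands the carbonyl oxide `[O-:7][O+:6]=[C:9]1CCC1`, a four-membered carbon ring in which C9 carries a double bond to O6. O6 bears a formal positive charge and is bonded to O7, which bears a formal negative charge. The other molecule on that side, `COCCC[SH:2]`, is a thiol: a chain of three carbons with a methoxy group at one end and S2 at the other, with H2 on S2. On the right stands one neutral molecule, `COCCC[S:2][C:9]1([O:6][OH:7])CCC1`. C9-S2 is a new bond, joining the sulfur of the thiol to the ring carbon. O7-H2 is the other new bond, and it completes a hydroperoxide group on C9. S2-H2 breaks, so H2 passes from sulfur to the end oxygen. C9-O6 drops to a single bond. In the product, C9 holds four single bonds: two to its ring neighbours, one to S2 and one to O6. S2 links C9 to the end carbon of the chain. The two formal charges of the left side are gone. Reaction energies are differences between the separate, relaxed molecules of the two sides; the geometries come from B3LYP-D3(BJ)/def2-SVP and stay the same at both levels; the comparison is of electronic energies in the gas phase. At B3LYP/def2-SVP this step's reaction energy is -41.5 kcal/mol; at B3LYP-D3(BJ)/def2-SVP it is -48.1 kcal/mol: the reaction energy shifts by -6.6 kcal/mol. In this class, with 92 steps counted, the median shift is -8.5 kcal/mol, with eight of ten between -9.9 kcal/mol and -7.4 kcal/mol; this step, one of those counted, lies over that span. Given a further step of the class, the reaction energy at B3LYP-D3(BJ)/def2-SVP is estimated as the one at B3LYP/def2-SVP less 8.5 kcal/mol, usually to within 1.4 kcal/mol (how far that span reaches from its median); what the margin covers is the shift's spread among the counted steps, not the error of either level. On this step: -41.5 kcal/mol less 8.5 kcal/mol gives -50.0 kcal/mol; at B3LYP-D3(BJ)/def2-SVP the calculation gives -48.1 kcal/mol; the two values lie 1.9 kcal/mol apart, outside the margin; the rule aside, 6.6 kcal/mol separates the value at B3LYP/def2-SVP from the value at B3LYP-D3(BJ)/def2-SVP.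

How often such an estimate holds was counted on some computed cases of the class; for further cases it may hold less often.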